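One bond has to be made and one broken in `CC[C:1](=[O:4])/[CH:2]=[C:8](/C)[O:9][C:5](=O)c1ccncc1>>CC/[C:1]([O:4][C:5](=O)c1ccncc1)=[CH:2]/[C:8](C)=[O:9]`. O4-C5 forms. O9-C5 breaks. As drawn, from left to right, this step is a 1,5-shift of an acyl group between the two oxygens of an enol ester of a 1,3-dicarbonyl compound. Take the starting material, `CC[C:1](=[O:4])/[CH:2]=[C:8](/C)[O:9][C:5](=O)c1ccncc1`, atom by atom. C1 is a ketone carbon: it carries an ethyl group and is double-bonded to O4. C2 carries one hydrogen and joins C1 to C8. C8 is double-bonded to C2 and carries a methyl group and O9. O9 is the ester oxygen, bound to C5. C5 is the carbonyl carbon of the acyl group, and besides its own carbonyl oxygen it bears a pyridine ring, attached through the ring carbon opposite the ring nitrogen. Across the double bond between C2 and C8, C1 and O9 stand on the same side as drawn, and the methyl group stands opposite C1. The reacting atoms O4, C1, C2, C8 and O9 make a chain of five, with the acyl group on the O9 end.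

The product, `CC/[C:1](=[CH:2]/[C:8](C)=[O:9])[O:4][C:5](=O)c1ccncc1`, is an isomer with the acyl group on the O4 end. O4 is now the ester oxygen, bound to C5 and to C1. O9 is now a ketone oxygen on C8, which keeps its methyl group. C1 keeps its ethyl group. The carbon-carbon double bond now lies between C1 and C2, with O4 and C8 on the same side as drawn.

Four bonds in the chain change their order in the same step. C1-C2 rises to a double bond, and C8-O9 rises to a double bond. O4-C1 drops to a single bond, and C2-C8 drops to a single bond. The acyl group travels as a unit: C5, its carbonyl oxygen and the pyridine ring go across, and the bonds inside that group stay as drawn. Each end of the chain is an oxygen on a carbon bearing an alkyl group, ethyl on C1 and methyl on C8. C2, in the middle, bears one hydrogen besides its two carbon neighbours. How far along the way from the one structure to the other does the saddle point stand?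

How far a bond has come means the share that it has made of its change in Wiberg bond order between the path's two ends; energies are electronic, at B3LYP-D3(BJ)/def2-SVP, in the gas phase, counted from the minimum at the reactant end of the path. This step's barrier is 14.5 kcal/mol and its reaction energy +0.5 kcal/mol. The saddle point has O4-C5 at 1.70 Å (bond order 0.51) and O9-C5 at 1.69 Å (bond order 0.52). On the mean the two forming and breaking bonds have come 50% of their way at the saddle point; the 73 steps of its class computed alike show a median of 50%, eight of ten between 49% and 51%: this step lies at that median. Cut in two at their median reaction energy, +0.3 kcal/mol, these steps stand so: the half with the lower reaction energies has its saddle points at a median of 50%, the other half at 51%: within a point of each other: in this class the two halves do not part; this step is of the half with the higher reaction energies. Three classes computed alike, in the order of their median reaction energies, each with that median and with the median of how far the bonds have come at its saddle points: 67 steps of the kind a diimide reduction of an alkyne: -89.5 kcal/mol, 15%; 53 steps of the kind a [2+2] cycloaddition of a ketene with an alkene to a cyclobutanone: -28.4 kcal/mol, 41%; this step's own class, 73 steps: +0.3 kcal/mol, 50%. A next step of this step's class has one point to allow for around the class's median: eight of ten or more of its steps keep within that.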